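Bonds to make and break in `COC(=O)[C@:4]12[C@@H](OC(C)=O)C[C@H:9]([CH:3]=[CH:8]1)[O:1][C:6]2=O>>COC(=O)[C:4]1=[CH:8][CH:3]=[CH:9]C[C@@H]1OC(C)=O.O=[C:6]=[O:1]`: C4-C6 and C9-O1 break, and no two atoms that stand apart in the reactant get joined. The step drawn here, read from left to right, is a retro-Diels-Alder loss of carbon dioxide from the bicyclic adduct of a 2-pyrone and an alkene.

The reactant is a bicycle with two bridgehead atoms, C4 and C9, joined by three bridges of two atoms each, which gives three six-membered rings. One bridge is the alkene, C8 double-bonded to C3. The second is the lactone unit: C6 is a carbonyl carbon bound to C4, and O1 is the ring oxygen between C6 and C9. The third bridge is all carbon, a methylene group on C9 and a carbon bearing an acetoxy group on C4. C4 has no hydrogen; besides C6, C8 and the acetoxy-bearing carbon it carries a methyl ester group. C9 carries one hydrogen besides C3, O1 and the methylene group. With C4-C6 and C9-O1 gone, the lactone bridge departs as carbon dioxide, in which O1-C6 rises to a double bond beside the original carbonyl. In the six-membered carbocycle, C4-C8 rises to a double bond, C3-C9 rises to a double bond, and C8-C3 drops to a single bond: a conjugated diene in which C4 holds the methyl ester group and C9 its hydrogen.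

Both barriers start from the reactant at its lowest located minimum; B3LYP-D3(BJ)/def2-SVP, gas phase, is the level of geometries, harmonic frequencies and energies alike; in this class one molecule passes through the saddle point. The zero-point energy is the vibrational energy left at absolute zero; the saddle point's share less the starting point's is added to the electronic barrier. The correction of -2.6 kcal/mol carries this step's electronic barrier, 29.2 kcal/mol, to the barrier with zero-point energy, 26.6 kcal/mol. Counted over 413 of the class's steps, the correction has a median of -2.6 kcal/mol; the middle four fifths reach from -2.7 kcal/mol to -2.4 kcal/mol; the step told here lies inside that range. To estimate a further step of this class, take 2.6 kcal/mol off its electronic barrier and expect to be within 0.2 kcal/mol, as for at least four in five counted steps. For this step the median correction gives 26.6 kcal/mol, the computed barrier 26.6 kcal/mol: a gap of 0.0 kcal/mol, inside the margin.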